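I write down `C[c:4]1[o:9][cH:7][n:6][cH:1]1>>C[C:4](=[O:9])[C@@H:1]1[N:6]=[CH:7]1` and call it the first reaction. I write down `Cc1cc(C)[nH:12][cH:3]1>>CC1=CC(C)=[C-:3][NH2+:12]1` and call it the second reaction. Two drawings, no shared molecule. I take them one at a time.

I start with the first reaction. What goes in is `C[c:4]1[o:9][cH:7][n:6][cH:1]1`. I read the ring. It is a five-membered ring with one oxygen and one nitrogen in it. I go round it: C4, O9, C7, N6, C1, and back to C4. C4 carries a methyl group. C7 sits between O9 and N6 and carries one hydrogen. C1 sits between N6 and C4 and carries one hydrogen too. There is nothing else on the molecule. Now the product, `C[C:4](=[O:9])[C@@H:1]1[N:6]=[CH:7]1`. I look for what has moved. C7-O9 breaks, and the five-membered ring is open. C1-C7 forms, and a new ring is there. It has three atoms, C1, N6 and C7, with a carbon-nitrogen double bond drawn inside it. C4-O9 rises to a double bond. C4-C1 drops to a single bond. C4 is now the carbon of a ketone, with its methyl group on one side and C1 on the other. What comes out is an acetyl group on a three-membered ring, and C1 is drawn as a stereocentre. I count the bonds to hydrogen. Three in the methyl group, one on C7, one on C1. Five go in and five come out, each hydrogen on the carbon where it began. At the saddle point four of the five named atoms form a ring, and a bond that changes only in its computed order, not in the Kekulé form, lies outside it.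

The level is ωB97M-V/def2-TZVP on geometries from B3LYP-D3(BJ)/def2-SVP in the gas phase throughout; each barrier is counted from the minimum at the reactant end of the path. Temperature 298.15 K; zero-point and thermal terms from a frequency calculation at B3LYP-D3(BJ)/def2-SVP. The first reaction's barrier in kcal/mol: electronic energy 88.7; with zero-point energy 84.3; enthalpy 84.9; free energy (harmonic, 1 atm) 83.7; free energy (low modes after Grimme, 1 M) 83.7.

Now the second reaction. What goes in is `Cc1cc(C)[nH:12][cH:3]1`. Again a five-membered ring, here with one nitrogen and four carbons. Two methyl groups sit on ring carbons. One is on the carbon next to N12. The other is on the carbon next to C3. N12 carries one hydrogen of its own. C3 is bonded to N12 and carries H3. I turn to the product, `CC1=CC(C)=[C-:3][NH2+:12]1`. C3-H3 breaks. N12-H3 forms. H3 has gone to the neighbouring ring atom, and I commit to that reading. N12 now holds two hydrogens and is drawn with a positive formal charge. C3 holds none and is drawn with a negative formal charge. The ring still has its five atoms, and both methyl groups are where they were. At the saddle point the reacting atoms C3, H3 and N12 form a ring of three. I count the bonds to hydrogen in the starting molecule. Six in the two methyl groups, one on the unlabelled ring carbon, one on N12, and the one from C3 to H3. Nine.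

The second reaction's barrier in kcal/mol: electronic energy 88.2; with zero-point energy 84.6; enthalpy 84.5; free energy (harmonic, 1 atm) 84.8; free energy (low modes after Grimme, 1 M) 84.6. A move of the standard state from 1 atm to 1 M changes neither free-energy barrier: one species goes in and one saddle point comes out in each reaction. What is left of the last step once the standard state is set aside, 0.0 in the first reaction and -0.2 kcal/mol in the second, is the low modes' treatment after Grimme.

I set the two drawings side by side. Both molecules are five-membered rings with a nitrogen in them, and both carry methyl groups. One ring also holds an oxygen. One ring is opened and its carbons are joined anew into a ring of three atoms with a ketone beside it. The other ring keeps every ring atom in place, and a hydrogen changes its partner. One product is drawn free of formal charges, the other with a plus on nitrogen and a minus on carbon. Sorting by what moves, in the second reaction a hydrogen is among the atoms whose bonds form or break, in the first reaction none is; both start from one molecule and end as one.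

With both ring compounds next to each other, in electronic energy and in free energy (low modes after Grimme, 1 M) alike the two barriers lie within 1.0 kcal/mol of each other. For the ring that holds the oxygen, the first reaction's zero-point step, -4.4 kcal/mol, lies below the first tenth of the 2,894 reactions from one molecule with no hydrogen among the atoms whose bonds form or break, whose changing bonds close a ring of four: median -1.9, first and last tenth -3.3 and -0.8 kcal/mol. On the side of the hydrogen shift, among the 624 reactions from one molecule, where a hydrogen goes from carbon to nitrogen, the zero-point step has a median of -3.9 and its first and last tenth at -4.9 and -3.1 kcal/mol: the second reaction's, -3.6 kcal/mol, lies between these two tenths. Ring rebuilding against hydrogen shift: adding zero-point energy moves the first reaction's barrier by -4.4 and the second reaction's by -3.6 kcal/mol: the first reaction's step is the lower by 0.8 kcal/mol. Counting the bonds to hydrogen off the drawings gave me five and nine, and above 2,500 cm-1 the first reaction has five modes in the reactant and five at the saddle point, the second nine and eight; in both the first count equals the number of bonds to hydrogen atoms. Where the hydrogen shift has C3-H3 breaking, the modes above 2,500 cm-1 move the first reaction's barrier by +0.1 and the second's by -4.8 kcal/mol: the second reaction's part is the lower by 4.9 kcal/mol; all other modes together move the first's by -4.5 and the second's by +1.2 kcal/mol. Held against other pairs built like mine, the zero-point step is not the lower where a hydrogen is among the atoms whose bonds form or break: against the run of pairs of this kind, of which 79 in 100 show it.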